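Which bonds have to be made and broken in `c1cc([C:5]#[N+:3][N-:6][CH:4]=[CH2:7])co1>>c1cc([C:5]2=[N:3][N:6]=[CH:4][CH2:7]2)co1`? One bond is made, C5-C7, and none is broken outright.

The step drawn here, read from left to right, is a 1,5-electrocyclisation of an N-vinyl nitrile imine.

What is the molecule on the left, `[CH2:7]=[CH:4][N-:6][N+:3]#[C:5]c1ccoc1`? Its open chain runs C5, N3, N6, C4, C7. C5 and N3 share a triple bond; N3 carries a formal positive charge and N6 a formal negative charge. N6 bears the vinyl group, in which C4 holds one hydrogen and C7 is the methylene end with two hydrogens. C5 holds a furan ring, attached through a ring carbon that has no bond to the ring oxygen.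

What is the molecule on the right, `C1=NN=C(c2ccoc2)C1`? It is a neutral molecule with a new five-membered ring that contains two adjacent nitrogens, and the furan ring is its substituent. It has no formal charges.

How do the drawn bonds differ between the two sides? C5-C7 closes the new ring, joining the furan-bearing carbon to the methylene end. C5-N3 is drawn as a double bond on the right. N6-C4 rises to a double bond. C4-C7 drops to a single bond.

Both levels are run on one set of geometries, from B3LYP-D3(BJ)/def2-SVP; electronic energies in the gas phase are used throughout; a reaction energy is the difference between the reactant and the product, each at its lowest located minimum.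

The reaction energy of this step is -44.9 kcal/mol at M06-2X/def2-TZVP, -50.0 kcal/mol at ωB97M-V/def2-TZVP; the shift is -5.1 kcal/mol.

Within the class, over 133 counted steps, shifts run from -6.5 kcal/mol to -5.1 kcal/mol in eight cases of ten, with a median of -5.8 kcal/mol; among those counted, this step lies at the upper end of that span.

With a further step of this class in hand, take 5.8 kcal/mol off the value at M06-2X/def2-TZVP, and the result estimates that step's reaction energy at ωB97M-V/def2-TZVP, allowing 0.7 kcal/mol, as far as that span reaches from the median; it is the shift's spread that the margin measures: how near either level comes to the true value is another matter.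

Worked on this step, -44.9 kcal/mol less 5.8 kcal/mol makes -50.7 kcal/mol; at ωB97M-V/def2-TZVP the calculation gives -50.0 kcal/mol, 0.7 kcal/mol away, inside the margin.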